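Which bonds change in the step `C[C@@]1(C=O)C[C@H:6]2[N:7]=[N:5][C@:3]1(C)[N:4]=[N:8]2>>C[C@@]1(C=O)C[CH:6]=[N:7][N:5]=[C:3]1C.[N:8]#[N:4]`, how does its path run, where does the transition state lie, and how high is the barrier?

Start with the groups on and beside the reacting atoms. C3 carries a methyl group and is bonded to N4, to N5 and to a ring carbon. That ring carbon bears a second methyl group and an aldehyde group, and it has no hydrogen. C6 carries a hydrogen and is bonded to N7, to N8 and to a ring methylene group. The methylene group joins C6 to the same quaternary carbon. C3 and C6 are therefore the two bridgeheads, and three bridges span them: the pair N4 and N8, the pair N5 and N7, and the pair of ring carbons.

The step drawn here, read from left to right, is a retro-Diels-Alder loss of dinitrogen from the bicyclic adduct of an azine and an alkene.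

The drawing fixes the changes in bonding. Two bonds break, C3-N4 and N8-C6. C3-N5 and C6-N7 each rise to a double bond, and N7-N5 drops to a single bond. N4 and N8, drawn with a double bond between them, depart as `N#N`. The remaining ring is `CC1=NN=CC[C@@]1(C)C=O`.

From these structures one would expect a single transition state and no intermediate, so the path should run in one stage. The forecaster argued that a very stable triple-bonded molecule would leave and that the step would run strongly downhill. It reasoned that such a step should reach its transition state early. The forecaster pictured both breaking bonds as still only modestly stretched at that point. The forecaster concluded that the same drive would keep the barrier down.

The two bridgeheads were expected to behave differently. The forecaster thought that the bond from C3 to N4 would be the weaker of the two breaking bonds. It argued that C3 would carry incipient radical or cationic character better than C6 would. It reasoned that a bond to a tertiary alkyl carbon should stretch with greater ease. The forecaster expected C3-N4 to lengthen ahead of N8-C6, so the step would be concerted but asynchronous.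

Now for the path itself. For what comes next, unless something else is named, an energy here is an electronic energy at B3LYP-D3(BJ)/def2-SVP in the gas phase, and a barrier is counted from the minimum at the reactant end of the path. Bond orders are Wiberg bond orders in the IAO basis.

The place to look in the molecule is the pair of breaking bonds, because their lengths and bond orders carry the story of the step. 26% into the stretch of the path in which the bonds change, the electronic energy at B3LYP-D3(BJ)/def2-SVP in the gas phase stands at 9.2 kcal/mol above the minimum at the reactant end of the path; C3-N4 is 1.80 Å long (bond order 0.60), N8-C6 is 1.74 Å long (0.65).

Where on the path is the saddle point? The transition state lies at 30% of the stretch of the path in which the bonds change. The saddle point corresponds to a barrier of 9.5 kcal/mol in electronic energy above the minimum at the reactant end of the path at B3LYP-D3(BJ)/def2-SVP in the gas phase; beside it stands a barrier of 12.4 kcal/mol in electronic energy above the minimum at the reactant end of the path at ωB97M-V/def2-TZVP//B3LYP-D3(BJ)/def2-SVP in the gas phase. The blind forecast of 21.0 kcal/mol for the barrier in electronic energy above the minimum at the reactant end of the path at B3LYP-D3(BJ)/def2-SVP in the gas phase came out 11.5 kcal/mol too high. The blind forecast that the transition state would be early does not hold: judged by how far the bond changes have come, the transition state is central.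

Do the two breaking bonds change one after the other, or do they move as a pair? At the saddle point, at the transition state, C3-N4 and N8-C6 are about equally far along. The next thing to compare is where each bond passes the midpoint of its change. C3-N4 reaches half of its change at 34% of the stretch of the path in which the bonds change, and N8-C6 reaches half of its change at 36% of that stretch. On the sequence: the blind forecast that C3-N4 would change before N8-C6 along the path does not hold: along the path C3-N4 and N8-C6 change together. As for the shape of the profile, the forecast that the path would run in one stage holds: the path runs in one stage.

Beyond the saddle point, the same two bonds are again the ones to read, now with the energy on the far side of the reactant minimum.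

77% into the stretch of the path in which the bonds change, the electronic energy at B3LYP-D3(BJ)/def2-SVP in the gas phase stands at 11.8 kcal/mol below the minimum at the reactant end of the path; C3-N4 is 2.26 Å long (bond order 0.10), N8-C6 is 2.28 Å long (0.11). At 77% of that stretch the path is not yet at its end: the energy there lies 24.4 kcal/mol above the minimum at the product end of the path. For the whole step, the calculation gives a reaction energy of -36.2 kcal/mol in electronic energy between the minima at the two ends of the path at B3LYP-D3(BJ)/def2-SVP in the gas phase.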